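`c1ccc([C@@H]([C:1](=[O:5])[N:3]2[CH2:2]c3c([nH]nc3NC(c3ccc(C)cc3)=O)[CH2:4]2)O)cc1`

Begin with the neighbours of the turning bond. On the carbonyl carbon C1 of `c1ccc([C@@H]([C:1](=[O:5])[N:3]2[CH2:2]c3c([nH]nc3NC(c3ccc(C)cc3)=O)[CH2:4]2)O)cc1`, compound P, sits a saturated carbon bearing a hydroxyl group and a phenyl ring, and N3 belongs to a pyrrolidine ring fused to a pyrazole. C2 and C4 are the methylene groups on either side of N3. Each is bonded to a pyrazole carbon, but the one carrying C2 stands beside a carbon with a benzamide nitrogen on it, while the one carrying C4 is bonded to a ring nitrogen bearing hydrogen.

Now turn to `N1(c2cc(cc(Cl)c2)Cl)CC[CH2:11][N:7]([C:6](=[O:9])[c:10]2oc(C)nc2-c2cc(F)ccc2)[CH2:8]C1`, compound Q. Here the carbonyl carbon C6 carries C10 of an oxazole ring, and C10 stands between the ring oxygen and a carbon bearing a fluorophenyl group. N7 belongs to a diazepane ring whose far nitrogen holds a dichlorophenyl group. From N7, C8 leads into the ethylene bridge of that ring and C11 into the propylene bridge.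

What do you find alike? Each shows a rotation about the bond from carbon to nitrogen in a tertiary amide. The neighbours differ: compound P offers a saturated carbon and a pyrrolidine nitrogen, compound Q an aromatic ring carbon and a diazepane nitrogen. Behind the coordinates and energies stands a neural network potential, OrbMol v2.

Which methylene faces the oxygen? The side of O5 of compound P is held by C4 at the start and by C2 at the end. The potential stands in for ωB97M-V with def2-TZVPD. C1-N3 of compound P reads 1.42 Å at the saddle, against 1.34 Å at the start and 1.34 Å at the end. The measure is gas-phase electronic energy, from the first minimum. You now face a barrier of 18.9 kcal/mol for compound P. Each barrier comes from one starting conformer only. The step of compound P ends 1.8 kcal/mol above its start.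

And the diazepane? C11 and C8 of compound Q trade places: C11 is on the side of O9 at the start, C8 at the end. A turn about C10-C6 of compound Q comes with the motion. C6-N7 of compound Q reads 1.44 Å in the transition state, against 1.36 Å at the start and 1.36 Å at the end. On this climb you reach a saddle point 13.9 kcal/mol above the start for compound Q. One transition state was computed per molecule, and others may exist. End minus start of compound Q comes to 0.1 kcal/mol, and the two count as level.

How do the climbs compare? Compound Q passes over a barrier 5.0 kcal/mol lower than that of compound P. Does that gap belong to the turning bond alone? These are different molecules, so a gap in barrier need not come from the axis alone.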